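`C/[N:2]=[C:6](\c1ccccc1Cl)[N:7]=[N+:1]=[N-:5]`

Which bonds have to be made and broken among the labelled atoms N2, C6, N7, N1 and N5 can be read from the drawn reaction: `C/[N:2]=[C:6](\c1ccccc1Cl)[N:7]=[N+:1]=[N-:5]>>C[n:2]1[c:6](-c2ccccc2Cl)[n:7][n:1][n:5]1`. The step drawn here, read from left to right, is an azide-tetrazole ring closure. The one new bond on the product side is N2-N5, and no bond between the labelled atoms is gone. The reactant is an open-chain imidoyl azide. C6 is its central carbon and carries an ortho-chlorophenyl ring, with the chlorine on the ring carbon next to the one bonded to C6. N2 is the imine nitrogen, double-bonded to C6 and bearing a methyl group. N7 is the azide nitrogen singly bonded to C6. The azide chain consists of N7, the central N1 with a formal positive charge, and the terminal N5 with a formal negative charge. The product is a neutral tetrazole, a five-membered ring of four nitrogen atoms and one carbon atom. Its ring atoms stand in the sequence N2, C6, N7, N1, N5. N2-C6 and C6-N7, drawn double and single in the reactant, are both ring bonds in the product, and N1-N5 is a ring bond as well. The energies are electronic, in the gas phase; one set of geometries, optimised at B3LYP-D3(BJ)/def2-SVP, serves both levels; reaction energies are differences between the reactant and the product, each at its lowest located minimum. For this step the calculation gives a reaction energy of -17.6 kcal/mol at B3LYP-D3(BJ)/def2-SVP and of -23.3 kcal/mol at ωB97M-V/def2-TZVP; the shift is -5.7 kcal/mol. Over 401 counted steps of this class, the shift has a median of -5.7 kcal/mol, eight of ten from -6.2 kcal/mol to -5.1 kcal/mol; this step, one of those counted, lies inside that span. On a further step of the class, the reaction energy at ωB97M-V/def2-TZVP is estimated as the one at B3LYP-D3(BJ)/def2-SVP less 5.7 kcal/mol, give or take 0.6 kcal/mol, that span's farthest reach from its median; the margin tells how well the one level can stand in for the other in this class, not how accurate either is. Worked on this step, -17.6 kcal/mol less 5.7 kcal/mol makes -23.3 kcal/mol: the value at ωB97M-V/def2-TZVP, to the tenth.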